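Which bonds have to be made and broken in `CO[c:8]1o[cH:9][cH:3][cH:2]1.c1csc([CH:7]=[O:6])c1>>CO[C@:8]12O[C@H:9]([CH:3]=[CH:2]1)[C@@H:7](c1cccs1)[O:6]2`?

The step drawn here, read from left to right, is a hetero-Diels-Alder reaction of a diene with a heterodienophile.

Two bonds form: C9-C7 and C8-O6. Every other change is one of bond order, and every atom of both molecules stays in the product.

Where is the diene? It lies in the furan, along the chain C8, C2, C3, C9, drawn with double bonds at C2-C8 and C9-C3. The ring oxygen links C8 to C9, the two ends of that chain. C8 carries the methoxy group, and C9, C3 and C2 each carry one hydrogen.

Where is the heterodienophile? It is the aldehyde group of the other molecule, with its double bond C7-O6. C7 carries one hydrogen and a thiophene ring, joined through the ring carbon next to sulfur. O6 carries nothing further.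

What happens to the double bonds? C7-O6 drops to a single bond. C9-C3 and C2-C8 each drop to a single bond, and C3-C2 rises to a double bond, the one double bond left in the former furan ring.

What does the transition state look like? It is exo, and the reacting atoms form a ring of six atoms.

What is new in the product? A ring now runs through C8, C2, C3, C9, C7 and O6, and the furan's oxygen bridges C8 and C9, giving a bridged bicycle. C8 bears three oxygens, the methoxy oxygen, the bridging oxygen and O6, beside C2. C9 bears the bridging oxygen, one hydrogen, C3 and C7. C7 bears one hydrogen, the thiophene ring, O6 and C9.

Electronic energies in the gas phase, barriers from the separated molecules; both levels on geometries from B3LYP-D3(BJ)/def2-SVP.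

From B3LYP-D3(BJ)/def2-SVP to B3LYP-D3(BJ)/def2-TZVP this step's barrier goes from 16.5 kcal/mol to 20.6 kcal/mol: by +4.1 kcal/mol. Among the 638 steps of its class computed alike the median move is +3.9 kcal/mol; between +3.0 kcal/mol and +4.9 kcal/mol lie eight of ten: this step lies inside that span. For a next step of this class computed alike: add the class's median to the barrier at B3LYP-D3(BJ)/def2-SVP and allow for 1.0 kcal/mol: so near the sum came to the barrier at B3LYP-D3(BJ)/def2-TZVP in eight of ten or more of these steps. Tried on this step: 20.4 kcal/mol expected, 20.6 kcal/mol found at B3LYP-D3(BJ)/def2-TZVP: off by 0.2 kcal/mol, inside the allowance.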